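The forecaster had the drawn structures and nothing more: `COc1ccc([CH:10]2[CH:6]=[CH:3][CH2:9][CH:4]=[CH:5]2)cc1` going to `COc1ccc(-c2ccccc2)cc1` and `[H][H]`. The reactant carries a six-membered ring with two double bonds and a para-methoxyphenyl group. The forecaster was also told which bonds change, and at which level and in which medium the work was done. It saw no energy, no length and no charge.

In the ring, C9 and C10 are the two saturated carbons. C9 bears H9, and C10 bears H10 and the aryl group. H10-H9 forms, H10-C10 and C9-H9 break, and the ring ends up as a benzene ring. What kind of saddle point lies between these two ends, and how high is it?

The forecaster pictured the two carbon-hydrogen bonds weakening while the new bond between the hydrogens grew in. It reasoned that the ring would flatten and that its carbon-carbon bonds would even out on the way. The forecaster expected the distance between the hydrogens at the saddle point to be still clearly longer than in the free molecule. C9-H9 should by then be stretched but still bound. The forecaster expected the saddle point to sit near the middle of the path.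

The forecaster reasoned that a barrier would remain despite the gain from the new benzene ring, because the new bond would be only partly formed while the carbon-hydrogen bonds were already stretched. It thought that the aryl group on C10 would lower the cost of stretching the bond to H10. It also argued that part of the gain from the product ring would be felt at the saddle point, so the barrier should lie below that of a ring without the aryl group.

What does the saddle point look like in the calculation? The optimised structure has a single imaginary frequency of 1550i cm-1. Of the stretching of the three forming and breaking bonds in the imaginary mode, H10-H9 makes up 49%.

Now the distances. Between the two hydrogens the calculation has an H10-H9 distance of 0.76 Å at the product end of the path, set against an H10-H9 distance of 1.05 Å at the transition state. The forecast of 0.98 Å for H10-H9 is 0.07 Å shorter than the calculated value and counts as a hit.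

At C9, the bond to H9 runs from a C9-H9 distance of 1.11 Å at the reactant end of the path to a C9-H9 distance of 1.46 Å at the transition state. The forecast of 1.42 Å for C9-H9 is 0.04 Å shorter than the calculated value and counts as a hit.

The other bond that breaks is H10-C10. Its course runs from an H10-C10 distance of 1.11 Å at the reactant end of the path to an H10-C10 distance of 1.50 Å at the transition state. C9-H9 at the transition state, 1.46 Å, is shorter than H10-C10, 1.50 Å.

How high is the climb? Energies are given in free energy (low modes after Grimme, 1 M) at PBE0-D3(BJ)/def2-TZVP//B3LYP-D3(BJ)/def2-SVP in the gas phase, unless something else is named, and a barrier is counted from the minimum at the reactant end of the path. For the whole step the calculation reports a reaction energy in free energy (low modes after Grimme, 1 M) between the minima at the two ends of the path at PBE0-D3(BJ)/def2-TZVP//B3LYP-D3(BJ)/def2-SVP in the gas phase that comes to -11.9 kcal/mol. Then the height of the saddle point itself: with the saddle point and the minima on both sides kept as optimised at B3LYP-D3(BJ)/def2-SVP, the barrier in free energy (low modes after Grimme, 1 M) above the minimum at the reactant end of the path in the gas phase comes to 40.4 kcal/mol at B3LYP-D3(BJ)/def2-SVP, 40.7 kcal/mol at B3LYP-D3(BJ)/def2-TZVP, 40.1 kcal/mol at PBE0-D3(BJ)/def2-SVP, 45.7 kcal/mol at ωB97X-D/6-311+G(d,p) and 39.6 kcal/mol at PBE0-D3(BJ)/def2-TZVP. The blind forecast of 43.0 kcal/mol for the barrier in free energy (low modes after Grimme, 1 M) above the minimum at the reactant end of the path at PBE0-D3(BJ)/def2-TZVP//B3LYP-D3(BJ)/def2-SVP in the gas phase lies 3.4 kcal/mol over the calculated value.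

Does a surrounding medium move that climb? Going from the gas phase to the SMD (solvation model based on density) continuum model of acetonitrile at B3LYP-D3(BJ)/def2-SVP, in electronic energy, moves the barrier, counted from the reactant at its lowest located minimum, by 0.1 kcal/mol, which counts as about the same. Going from the gas phase to the SMD (solvation model based on density) continuum model of toluene at B3LYP-D3(BJ)/def2-SVP, in electronic energy, moves the barrier, counted from the reactant at its lowest located minimum, by 0.1 kcal/mol, which counts as about the same.

What happens to the charges on the atoms that part company? By bond order is meant the Wiberg bond order in the IAO basis, by charge the IAO charge, at B3LYP-D3(BJ)/def2-SVP. The calculation has H9 with a charge of 0.14 e at the reactant end of the path and H9 with a charge of 0.04 e at the transition state. For the partner atom it has H10 with a charge of 0.13 e at the reactant end of the path and H10 with a charge of 0.03 e at the transition state. The carbon that bears H9 shows C9 with a charge of -0.25 e at the reactant end of the path and C9 with a charge of -0.16 e at the transition state.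

Last comes the place of the saddle point on the path. The three bonds to hydrogen carry H10-H9 with a bond order of 0.40, H10-C10 with a bond order of 0.46 and C9-H9 with a bond order of 0.49. Around the ring stand C10-C6 with a bond order of 1.14, C3-C9 with a bond order of 1.17 and C6-C3 with a bond order of 1.73. The path has a single stage, and along the path H10-C10 and C9-H9 change together. H10-H9 has covered 40% of the way to its product bond order at the transition state. H10-C10 has covered 50% of the way to its product bond order. C9-H9 has covered 47% of the way to its product bond order. The three forming and breaking bonds have made 46% of their change in bond order on average. The blind forecast that the transition state would be central holds: the saddle point is central.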